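`CO[C:9]([CH:8]=[CH2:4])=[CH2:7].N#Cc1cccc([CH:5]=[O:1])c1`

Structures first. The diene `[CH2:4]=[CH:8][C:9](=[CH2:7])OC` is common to both members. Its methoxy group sits on C9, C7 is the methylene end next to C9, and C4 is the methylene end beyond C8. The other partner brings an aldehyde carbon C5 and its oxygen O1. Drawn for the 3-cyanophenyl member: `CO[C:9]([CH:8]=[CH2:4])=[CH2:7].N#Cc1cccc([CH:5]=[O:1])c1>>CO[C:9]1=[CH:8][CH2:4][O:1][C@@H:5](c2cccc(C#N)c2)[CH2:7]1`. The 2-chlorophenyl member has `[O:1]=[CH:5]c1ccccc1Cl` in place of `N#Cc1cccc([CH:5]=[O:1])c1`. Two bonds form, C7-C5 and C4-O1, and a six-membered ring closes; C9-C8 rises to a double bond, while C5-O1, C4-C8 and C7-C9 drop to single bonds.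

The one change is the aryl group on C5, an atom that gains a bond. In the 3-cyanophenyl member the cyano group stands meta to the ring carbon holding C5. In the 2-chlorophenyl member the chlorine stands ortho, on the ring atom right next to that carbon.

From these structures the forecaster reasoned that the barrier would depend chiefly on how readily the aldehyde accepts electron density. The cyano group was thought to withdraw strongly and make C5 more electrophilic. Chlorine should withdraw less strongly, and its lone pairs should donate partly back into the ring. The forecaster expected the ortho chlorine to sit close to the approaching diene and to push the aryl ring out of conjugation with the carbonyl. The forecaster expected the 3-cyanophenyl member to have the lower barrier, and it guessed a size for the gap.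

Unless the sentence names something else, read every energy as electronic energy at ωB97M-V/def2-TZVP on geometries from B3LYP-D3(BJ)/def2-SVP in the gas phase and every barrier as measured from the separated molecules. The blind forecast that the 3-cyanophenyl member would have the lower barrier does not hold: the barrier in electronic energy above the separated molecules at ωB97M-V/def2-TZVP//B3LYP-D3(BJ)/def2-SVP in the gas phase for the 2-chlorophenyl member, 22.2 kcal/mol, is lower than that for the 3-cyanophenyl member, 23.7 kcal/mol. On the size, the blind forecast of 2.0 kcal/mol for the gap by which the 3-cyanophenyl member would lie below the other, both barriers taken in electronic energy above the separated molecules at ωB97M-V/def2-TZVP//B3LYP-D3(BJ)/def2-SVP in the gas phase, came out 3.5 kcal/mol too large. As one difference between the members, the barrier in electronic energy above the separated molecules at ωB97M-V/def2-TZVP//B3LYP-D3(BJ)/def2-SVP in the gas phase of the 3-cyanophenyl member lies 1.5 kcal/mol above that of the 2-chlorophenyl member.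

Now the transition states. The reacting atoms form a ring of six atoms in both members, exo in both. By bond order is meant the Wiberg bond order in the IAO basis, at B3LYP-D3(BJ)/def2-SVP. The group stands on C5. The bond to look at is C7-C5, then C4-O1. The two members are about the same in the C7-C5 distance, the C4-O1 distance, the share of its change in bond order that C7-C5 has made and the share of its change in bond order that C4-O1 has made, all at the transition state. Within each member, C7-C5 is further along than C4-O1 at the transition state of the 2-chlorophenyl member, and at the transition state of the 3-cyanophenyl member, C4-O1 is less advanced than C7-C5. How far along the path does that point lie? The transition state is central in both members.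

Each path ends at a ring, `COC1=CCO[C@@H](c2cccc(C#N)c2)C1` for the 3-cyanophenyl member and `COC1=CCO[C@@H](c2ccccc2Cl)C1` for the 2-chlorophenyl member. For these end points, the reaction energy in electronic energy between the separate, relaxed molecules of the two sides at ωB97M-V/def2-TZVP//B3LYP-D3(BJ)/def2-SVP in the gas phase for the 2-chlorophenyl member, -27.1 kcal/mol, and that for the 3-cyanophenyl member, -26.1 kcal/mol, are about the same.

One more entry to keep beside the main gap: the barrier in electronic energy above the separated molecules at B3LYP-D3(BJ)/def2-SVP in the gas phase for the 3-cyanophenyl member, 19.1 kcal/mol, is higher than that for the 2-chlorophenyl member, 17.3 kcal/mol.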